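Student: How high is the barrier of this hydrogen shift, and how does the number depend on the level that is named with it?

Tutor: Start with the structures. The reactant `C1[C@@H]2O[CH2:6][C:4](=[O:2])[C@H]12` has a carbonyl group, C4 doubly bonded to O2, inside a five-membered ring. Next to C4 sits the methylene carbon C6, which carries H6 and is bonded to the ring oxygen on its other side. On the far side of C4 stands a carbon that belongs to the fused three-membered carbon ring. The product is `C1[C@@H]2O[C@H:6]3[O:2][C@H:4]3[C@H]12`. Read the two drawings against each other. C6-H6 breaks and C4-H6 forms, so the hydrogen moves from C6 to its neighbour C4. O2-C6 forms, and O2-C4 drops to a single bond, so O2, C4 and C6 end as a three-membered ring with one oxygen in it. At the saddle point the reacting atoms O2, C4, C6 and H6 form a ring of four atoms.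

Two questions are open. How high is the climb to that saddle point? And what does each level say about it, given that the saddle point and the minima on both sides were optimised once, at B3LYP-D3(BJ)/def2-SVP, and the other levels are single points on those structures?

Before any energy, the convention: what follows is electronic energy at B3LYP-D3(BJ)/def2-SVP in the gas phase wherever nothing else is named, with each barrier counted from the minimum at the reactant end of the path. For the climb, the barrier in electronic energy above the minimum at the reactant end of the path in the gas phase, always with the saddle point and the minima on both sides as optimised at B3LYP-D3(BJ)/def2-SVP, comes to 69.3 kcal/mol at B3LYP-D3(BJ)/def2-SVP, 70.1 kcal/mol at M06-2X/def2-TZVP and 69.1 kcal/mol at ωB97M-V/def2-TZVP.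

What is the shift at each of the two single-point levels? In the calculation, going from B3LYP-D3(BJ)/def2-SVP to M06-2X/def2-TZVP//B3LYP-D3(BJ)/def2-SVP, in electronic energy in the gas phase, moves the barrier, counted from the minimum at the reactant end of the path, by 0.8 kcal/mol, which counts as about the same. Likewise, going from B3LYP-D3(BJ)/def2-SVP to ωB97M-V/def2-TZVP//B3LYP-D3(BJ)/def2-SVP, in electronic energy in the gas phase, moves the barrier, counted from the minimum at the reactant end of the path, by 0.1 kcal/mol, which counts as about the same.

What about the energy between the two minima? At the geometry's own level the step has a 24.2 kcal/mol reaction energy in electronic energy between the minima at the two ends of the path at B3LYP-D3(BJ)/def2-SVP in the gas phase. The next level yields a 19.3 kcal/mol reaction energy in electronic energy between the minima at the two ends of the path at M06-2X/def2-TZVP//B3LYP-D3(BJ)/def2-SVP in the gas phase. The remaining level returns a 20.9 kcal/mol reaction energy in electronic energy between the minima at the two ends of the path at ωB97M-V/def2-TZVP//B3LYP-D3(BJ)/def2-SVP in the gas phase.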